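The step is drawn as `[OH:8][CH2:1][OH:5].C[C:7](N)=[O:3]>>[OH:5][CH:1]=[O:8].C[CH:7](N)[OH:3]`. On one side stands methanediol, `[OH:8][CH2:1][OH:5]`, whose carbon C1 carries two hydroxyl groups, those of O5 and O8, and two hydrogens, one of them H1; the hydrogen H8 sits on O8. On the other side stands acetamide, `C[C:7](N)=[O:3]`, whose carbonyl carbon C7 carries a methyl group and an amino group beside the carbonyl oxygen O3. A carbon-hydrogen bond forms, a hydrogen-oxygen bond forms, a carbon-hydrogen bond breaks, a hydrogen-oxygen bond breaks, a carbon-oxygen single bond becomes a double bond and a carbon-oxygen double bond becomes a single bond: this step and the other members of its class, steps that start from two molecules, taken from a public data set and computed anew, share this pattern of bonds. The class takes in which changing bonds share an atom and leaves out all else in a structure; in size the members go up to 9 non-hydrogen atoms. Two hydrogens pass from the diol to the amide. H1 is the hydrogen on carbon: C1-H1 breaks and H1-C7 forms. H8 is the hydrogen on oxygen: O8-H8 breaks and H8-O3 forms. C1-O8 rises to a double bond, and C7-O3 drops to a single bond. At the saddle point six of the named atoms form a ring, and O5 lies outside it. The new carbonyl group at C1 makes formic acid, `[O:8]=[CH:1][OH:5]`, and C7 now bears the former H1 and the new hydroxyl group of O3 in the amino alcohol `CC(N)O`. Counted from the separated molecules: electronic energies, gas phase, geometries from B3LYP-D3(BJ)/def2-SVP throughout. 25.1 kcal/mol at B3LYP-D3(BJ)/def2-SVP, 34.5 kcal/mol at ωB97M-V/def2-TZVP: this step's barrier moves by +9.4 kcal/mol between the two. For that change the class's median is +9.1 kcal/mol over 30 steps computed alike; eight of ten lie between +8.1 kcal/mol and +10.1 kcal/mol; this step lies inside that span. For a next step of this class computed alike, add the class's median to its barrier at B3LYP-D3(BJ)/def2-SVP and allow 1.0 kcal/mol either way for the barrier at ωB97M-V/def2-TZVP: of the steps counted, eight of ten or more bear that out. For this step the sum of 25.1 kcal/mol and the median is 34.2 kcal/mol; the barrier at ωB97M-V/def2-TZVP is 34.5 kcal/mol, 0.3 kcal/mol away, within the allowance; without the median the distance is 9.4 kcal/mol. This step is itself among the 30 steps counted.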